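Which bonds have to be made and broken, atom by atom, in `C[CH2:6][CH2:4][Se@:9](C)=[O:3]>>C[CH:6]=[CH2:4].C[Se:9][OH:3]`?

As drawn, from left to right, this step is a selenoxide syn elimination.

The new bond is H6-O3. H6-C6 breaks, and C4-Se9 breaks in the same step. C6-C4, drawn single on the left, rises to a double bond on the right. The selenium-oxygen bond is drawn double on the left and single on the right.

Which molecules stand on the two sides? The left side holds one, the selenoxide `C[CH2:6][CH2:4][Se@:9](C)=[O:3]`, in which Se9 carries a methyl group, a propyl chain and O3. The right side holds two: propene, `[CH2:4]=[CH:6]C`, and `C[Se:9][OH:3]`, in which Se9 carries a methyl group and a hydroxyl group made of O3 and the former H6.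

What sits at the reacting atoms? C4 is the methylene carbon of the chain bonded to Se9. C6, a methylene carbon too, carries H6 and the methyl group at the end of the chain. Se9 is drawn as a stereocentre on the left, and on the right that stereocentre is gone.

Throughout this class one molecule becomes two; both reaction energies are taken between the separate, relaxed molecules of the two sides, the reactant side's energy being taken off the product side's; the geometries, the harmonic frequencies and the energies all come from one level, B3LYP-D3(BJ)/def2-SVP in the gas phase. This step's reaction energy: 1.2 kcal/mol in electronic energy, -1.4 kcal/mol with zero-point energy; the correction is -2.6 kcal/mol. Every vibration keeps some energy even at absolute zero, its zero-point energy; one molecule ends as two, so some vibrations have turned into free motion, and the product side holds less zero-point energy. For the 8,144 computed steps of whatever class in which one molecule becomes two, the largest with 24 non-hydrogen atoms, -3.8 kcal/mol is the median correction, and from -5.0 kcal/mol to -2.4 kcal/mol lie four in five; for a step whose class is not counted, that gives: electronic reaction energy less 3.8 kcal/mol, margin 1.4 kcal/mol. In this one class 106 steps are counted: median correction -2.3 kcal/mol, four fifths of them between -2.7 kcal/mol and -1.9 kcal/mol; this step lies inside that range. On a further step of the class the estimate of the reaction energy with zero-point energy is its electronic reaction energy less 2.3 kcal/mol, give or take 0.4 kcal/mol, that range's farthest reach from its median; such a margin covers the correction alone and says nothing of how accurate either reaction energy is. This step by the coarser rule: -2.6 kcal/mol, against -1.4 kcal/mol from the calculation, a gap of 1.2 kcal/mol, inside that rule's margin of 1.4 kcal/mol. By the class's median, 1.2 kcal/mol less 2.3 kcal/mol, the estimate for this step is -1.1 kcal/mol: a gap of 0.3 kcal/mol to the computed -1.4 kcal/mol, inside the class's margin of 0.4 kcal/mol; here the class's rule comes nearer.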